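`CO[C:5](=[CH2:6])[O:8][CH2:7][C:4](C1CC1)=[CH2:3]>>CO[C:5]([CH2:6][CH2:3][C:4](C1CC1)=[CH2:7])=[O:8]`

`CO[C:5](=[CH2:6])[O:8][CH2:7][C:4](C(=O)N(C)C)=[CH2:3]>>CO[C:5]([CH2:6][CH2:3][C:4](C(=O)N(C)C)=[CH2:7])=[O:8]`

Taken from left to right as drawn, the one reaction is a Claisen-type [3,3]-sigmatropic rearrangement of an allyl vinyl or allyl aryl ether, sulfide or amine and so is the other.

The single change between the two structures: where the cyclopropyl member has a cyclopropyl ring on C4, the dimethylcarbamoyl member has a dimethylcarbamoyl group, bonded through its carbonyl carbon. On the left-hand side of each reaction stands one molecule, in which C5 bears a methoxy group, a double bond to the methylene end C6 and a single bond to O8. O8 is bonded to the methylene C7, C7 to C4, and C4 carries the methylene end C3 by a double bond. On the right-hand side stands one molecule again, a methyl ester with C5 as its carbonyl carbon and O8 as its carbonyl oxygen; a chain runs from C5 through C6 and C3 to C4, and C7 is now the methylene end on C4. C6-C3 forms, and O8-C7 breaks. C5-O8 rises to a double bond, and so does C7-C4. C6-C5 drops to a single bond, and so does C4-C3. In both members the varied group stands on C4 on each side, on an atom whose bonds change.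

Two reaction energies within 1.0 kcal/mol of each other are too close to call; otherwise the more negative one is named as the lower; only the kind of energy changes; level and medium stay B3LYP-D3(BJ)/def2-SVP and the gas phase; either member's reaction energy is a difference between the reactant and the product, each at its lowest located minimum: right-hand side less left-hand side; structures are not part of the comparison: reactants and products are those of B3LYP-D3(BJ)/def2-SVP, and so are the harmonic frequencies; the zero-point-corrected energy of a molecule is its electronic energy together with what its harmonic vibrations hold at absolute zero.

In electronic energy the reaction energy of the cyclopropyl member is -36.9 kcal/mol and that of the dimethylcarbamoyl member -38.2 kcal/mol, so that the dimethylcarbamoyl member lies 1.3 kcal/mol lower.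

In the zero-point-corrected energy, -36.1 kcal/mol is computed as the reaction energy of the cyclopropyl member, -37.6 kcal/mol as that of the dimethylcarbamoyl member; the difference comes to 1.5 kcal/mol, and the lower value belongs to the dimethylcarbamoyl member.

Run the dimethylcarbamoyl member's reaction forwards and the cyclopropyl member's backwards, on paper: the energy of that exchange is the dimethylcarbamoyl member's reaction energy less the cyclopropyl member's.

On going from electronic energy to the zero-point-corrected energy the reaction energy of the cyclopropyl member shifts by +0.8 kcal/mol, the one of the dimethylcarbamoyl member by +0.6 kcal/mol; the difference reads -1.3 kcal/mol in electronic energy and -1.5 kcal/mol in the zero-point-corrected energy and so changes by 0.2 kcal/mol.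

Within the class (1,477 counted pairs from 1,515 reactions), a pair's difference changes by a median of 0.2 kcal/mol, against 0.4 kcal/mol for a reaction energy alone, both as sizes; in eight pairs out of ten the change is 0.4 kcal/mol or less; of 1,083 pairs with a lower member in electronic energy, that member is still the lower in the zero-point-corrected energy in 1,047, the other one in none, and the call is too close in 36; this pair is part of that count.

For one more pair from the class, the difference in electronic energy is kept as the estimate in the zero-point-corrected energy, with 0.4 kcal/mol either way covering eight cases out of ten; the ranking is kept in 1,047 of 1,083 ranked pairs; the 0.2 kcal/mol of a difference compares with 0.4 kcal/mol for a reaction energy on its own: at least double; the counts compare one setting with the other and give no verdict on the harmonic treatment.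

For this pair the rule is off by 0.2 kcal/mol, a miss within the 0.4 kcal/mol that covers eight pairs in ten; the dimethylcarbamoyl member stays the lower member, in electronic energy and in the zero-point-corrected energy.

How often such an estimate holds was counted on some computed cases of the class; for further cases it may hold less often.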